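`Cl[C:9]#[N+:5][O-:4].O=C(Oc1ccccc1)[CH:1]=[CH2:3]`

The ring to draw is the one of five atoms at the saddle point, C9, N5, O4, C1 and C3, and it comes from this reaction: `Cl[C:9]#[N+:5][O-:4].O=C(Oc1ccccc1)[CH:1]=[CH2:3]>>O=C(Oc1ccccc1)[C@H:1]1[O:4][N:5]=[C:9](Cl)[CH2:3]1`. Two molecules stand on the left. One is `[O-:4][N+:5]#[C:9]Cl`, a nitrile oxide: C9 carries the chlorine and is triple-bonded to N5, and N5 carries O4. As drawn, N5 bears a plus charge and O4 a minus charge. The other is `[CH2:3]=[CH:1]C(=O)Oc1ccccc1`, phenyl acrylate: C1 and C3 are its two alkene carbons, C1 carries the ester group, and C3 is the methylene end.

Now I read across to the right side, `O=C(Oc1ccccc1)[C@@H:1]1[CH2:3][C:9](Cl)=[N:5][O:4]1`, and walk round its five-membered ring: C1 is joined to O4, O4 to N5, N5 to C9, C9 to C3, and C3 back to C1. So the oxygen of the nitrile oxide ends up on the carbon with the ester group, and the carbon with the chlorine ends up on the methylene end. C9-C3 forms and O4-C1 forms, which gives two new bonds. C9-N5 drops to a double bond, and C3-C1 drops to a single bond. O4 is bonded to N5 on both sides of the arrow, and the formal charges on those two atoms are gone in the product. The chlorine stays on C9 and the ester group stays on C1, so nothing leaves: every atom of both molecules ends up in the one product. C1 now holds a hydrogen, the ester group, O4 and C3, four different groups, and the drawing shows one of its two mirror forms. At the optimised saddle point, the ester carbonyl group is s-cis to the reacting C3-C1 double bond. For a chemist planning this ring closure, the next question is plain: how high is the barrier of this step?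

Energies are electronic, at B3LYP-D3(BJ)/def2-SVP; the barrier is counted from the complex of the two partners; each number in a solvent rests on single points at the gas-phase geometries and is set against the gas phase; 0.5 kcal/mol or less counts as about the same. For this step the calculation gives a barrier of 8.9 kcal/mol in the gas phase. With the conductor-like model, acetonitrile lowers the barrier by 0.4 kcal/mol; toluene lowers it by 0.2 kcal/mol: both count as about the same as in the gas phase. With SMD, acetonitrile lowers the barrier by 1.0 kcal/mol; toluene lowers it by 0.6 kcal/mol. The two continuum models part most for acetonitrile: SMD gives a barrier 0.6 kcal/mol lower than the conductor-like model. Charges are IAO charges. The labelled atoms are C9, N5 and O4 of the nitrile oxide and the alkene carbons C1 and C3 of phenyl acrylate, and at them C9-C3 is a new bond, O4-C1 is a new bond, C9-N5 drops to a double bond and C3-C1 drops to a single bond. The labelled atoms bear 0.19 e less charge, whatever its sign, at the transition state than at the reactant end of the path. Take 100 steps computed alike whose labelled atoms bear over 0.10 e less charge, signs aside, at the transition state: acetonitrile in the conductor-like model lowers the barrier in 31 of them, leaves it about the same in 35 and raises it in 34; this step is among the 35 with about the same barrier; in SMD acetonitrile lowers this step's barrier.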